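The trifluoroacetyl member: `O=C(C(F)(F)F)[C@H:6]1[CH:1]=[CH:5][CH2:2][C:3](=O)[O:7]1>>O=[C:3]=[O:7].O=C(C(F)(F)F)/[CH:6]=[CH:1]\[CH:5]=[CH2:2]`

The cyclopentyl member: `O=[C:3]1[CH2:2][CH:5]=[CH:1][C@H:6](C2CCCC2)[O:7]1>>O=[C:3]=[O:7].C1CCC(/[CH:6]=[CH:1]\[CH:5]=[CH2:2])C1`

The two reactions shown share their class: either one, taken from left to right as drawn, is a retro-hetero-Diels-Alder loss of carbon dioxide from a 3,6-dihydro-2-pyranone to a diene.

Both reactions have one molecule on the left-hand side and two on the right-hand side. On the left stands a six-membered ring of C6, C1, C5, C2, C3 and O7, with a double bond between C1 and C5 and a carbonyl oxygen on C3. On the right stand carbon dioxide, made up of C3, O7 and that carbonyl oxygen, and the diene, an open chain of C6, C1, C5 and C2. Two ring bonds break, C2-C3 and C6-O7, and the ring is gone. C1-C6 rises to a double bond, and C2-C5 rises to a double bond. O7-C3 rises to a double bond in the carbon dioxide. C5-C1 drops to a single bond. The one group that is changed stands on C6: a trifluoroacetyl group in the trifluoroacetyl member, a cyclopentyl group in the cyclopentyl member. On the left-hand side it sits directly on an atom whose bonds change, the ring carbon that is bonded to O7. On the right-hand side it sits on the same atom, C6, the end of the diene opposite C2.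

The same structures, optimised at B3LYP-D3(BJ)/def2-SVP, are used for both kinds of energy, and the harmonic frequencies come from that level; a reaction energy is, for both members, the difference between the separate, relaxed molecules of the two sides, left-hand side subtracted from right-hand side; reaction energies are ranked with their signs, the more negative being the lower, and not ranked at 1.0 kcal/mol or less apart; neither the level nor the medium changes: each number is a reaction energy at B3LYP-D3(BJ)/def2-SVP in the gas phase; each free energy is that of ideal gases at 1 atm and 298.15 K; two product molecules have more free motion than the one reactant had, and only the free energy counts that gain of entropy.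

In electronic energy the trifluoroacetyl member shows a reaction energy of -4.5 kcal/mol, the cyclopentyl member one of 4.9 kcal/mol; the difference comes to 9.4 kcal/mol, and the lower value belongs to the trifluoroacetyl member.

In free energy, -19.2 kcal/mol is computed as the reaction energy of the trifluoroacetyl member, -11.3 kcal/mol as that of the cyclopentyl member; the trifluoroacetyl member's reaction energy is the lower of the two, by 7.9 kcal/mol.

The difference, the cyclopentyl member's reaction energy less the trifluoroacetyl member's, is itself a reaction energy: that of a formal exchange, the cyclopentyl member's reaction run forwards and the trifluoroacetyl member's run backwards.

The step from electronic energy to free energy changes the reaction energy of the trifluoroacetyl member by -14.7 kcal/mol and that of the cyclopentyl member by -16.2 kcal/mol: the difference goes from +9.4 kcal/mol to +7.9 kcal/mol, a change of 1.5 kcal/mol.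

The count for this class covers 300 pairs built from 247 reactions: by size, reaction energies shift by 14.4 kcal/mol in the median and differences change by 0.5 kcal/mol; eight in ten differences change by no more than 1.2 kcal/mol; a lower member is named in electronic energy in 215 pairs; in free energy that member stays lower in 176, gives way in 1, and the call is too close in 38; this pair was itself counted.

For a pair of the class that was not counted, take the difference as it stands in electronic energy and use that value in free energy: eight pairs out of ten stay within 1.2 kcal/mol; the lower member stays the lower in 176 of 215 pairs that can be ranked; single reaction energies are shifted at least twice as much, 14.4 kcal/mol against 0.5 kcal/mol in the median; whether the harmonic treatment is right in itself, these counts do not say.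

The rule, applied to this pair, misses by 1.5 kcal/mol, outside the 1.2 kcal/mol allowed; the ranking is the same both times: the trifluoroacetyl member lies lower in electronic energy and in free energy.

How often such an estimate holds was counted on some computed cases of the class; for further cases it may hold less often.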